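Take the atoms that react and see what sits on each of them: `C=CC[N+:6](=[CH2:9])[O-:7].COC(OC)[CH:5]=[CH2:2]>>C=CC[N:6]1[CH2:9][C@@H:5](C(OC)OC)[CH2:2][O:7]1`. On the left, C9 is a methylene end that bears only hydrogens, and it is doubly bonded to N6. That nitrogen carries the allyl group and a formal positive charge, and it is bonded to O7, which carries the formal negative charge. In the other molecule, C5 bears the dimethoxymethyl group and C2 is a bare methylene end. Two bonds form, C9-C5 and O7-C2, and a five-membered ring closes through N6, C9, C5, C2 and O7. As drawn, from left to right, this step is a 1,3-dipolar cycloaddition of a nitrone to an alkene.

What would you expect from these structures alone? The forecaster thought the dimethoxymethyl group would polarize the alkene only slightly. It expected that group beside the forming C9-C5 bond to raise the barrier somewhat. The forecaster concluded that the barrier should be ordinary for a nitrone meeting an unactivated alkene. As for the energy of the whole step, the forecaster reasoned that two pi bonds would give way to two sigma bonds. It argued that the nitrone would have no conjugation to give up, and it expected the new ring to pay almost nothing in ring tension. The forecaster concluded that the step should release a great deal of energy.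

So how high is the barrier? Fix the terms first: unless something else is named, barriers are counted from the separated molecules and given in electronic energy, in the gas phase, at ωB97M-V/def2-TZVP//B3LYP-D3(BJ)/def2-SVP. The calculation gives a barrier of 10.7 kcal/mol in electronic energy above the separated molecules at ωB97M-V/def2-TZVP//B3LYP-D3(BJ)/def2-SVP in the gas phase. The blind forecast of 14.5 kcal/mol for the barrier in electronic energy above the separated molecules at ωB97M-V/def2-TZVP//B3LYP-D3(BJ)/def2-SVP in the gas phase turned out 3.8 kcal/mol too high.

Is that the only number you could quote? Go through the kinds of energy one at a time. With zero-point energy you arrive at a barrier of 12.6 kcal/mol in electronic energy with zero-point energy above the separated molecules at ωB97M-V/def2-TZVP//B3LYP-D3(BJ)/def2-SVP in the gas phase. Enthalpy brings a barrier of 11.8 kcal/mol in enthalpy above the separated molecules at ωB97M-V/def2-TZVP//B3LYP-D3(BJ)/def2-SVP in the gas phase. The free energy of activation is the gap in Gibbs energy between the transition state and the starting point, at a stated temperature and standard state. Here you meet a barrier of 26.3 kcal/mol in free energy (harmonic, 1 atm) above the separated molecules at ωB97M-V/def2-TZVP//B3LYP-D3(BJ)/def2-SVP in the gas phase. Treat the low modes after Grimme and the figure becomes a barrier of 26.8 kcal/mol in free energy (low modes after Grimme, 1 atm) above the separated molecules at ωB97M-V/def2-TZVP//B3LYP-D3(BJ)/def2-SVP in the gas phase. Switch the standard state and the harmonic treatment gives a barrier of 24.4 kcal/mol in free energy (harmonic, 1 M) above the separated molecules at ωB97M-V/def2-TZVP//B3LYP-D3(BJ)/def2-SVP in the gas phase. The Grimme treatment at that standard state gives a barrier of 24.9 kcal/mol in free energy (low modes after Grimme, 1 M) above the separated molecules at ωB97M-V/def2-TZVP//B3LYP-D3(BJ)/def2-SVP in the gas phase.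

Where does the count begin? Counted from the complex of the two partners the barrier in electronic energy at B3LYP-D3(BJ)/def2-SVP in the gas phase is 7.2 kcal/mol higher than counted from the separated molecules. The depth of the complex is no sharp number here: in a double-zeta basis close partners borrow each other's basis functions, and that lowers both the complex and the transition state by a few kcal/mol against the separated molecules. Next comes a barrier of 15.2 kcal/mol in electronic energy above the complex of the two partners at ωB97M-V/def2-TZVP//B3LYP-D3(BJ)/def2-SVP in the gas phase. For free energy the same zero yields a barrier of 19.3 kcal/mol in free energy (harmonic, 1 M) above the complex of the two partners at ωB97M-V/def2-TZVP//B3LYP-D3(BJ)/def2-SVP in the gas phase.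

Where does the step lead? The path has a -25.7 kcal/mol reaction energy in electronic energy between the minima at the two ends of the path at B3LYP-D3(BJ)/def2-SVP in the gas phase. The same path also has a -31.1 kcal/mol reaction energy in electronic energy between the minima at the two ends of the path at ωB97M-V/def2-TZVP//B3LYP-D3(BJ)/def2-SVP in the gas phase. The step shows a -35.6 kcal/mol reaction energy in electronic energy between the separate, relaxed molecules of the two sides at ωB97M-V/def2-TZVP//B3LYP-D3(BJ)/def2-SVP in the gas phase. The blind forecast of -37.0 kcal/mol for the reaction energy in electronic energy between the separate, relaxed molecules of the two sides at ωB97M-V/def2-TZVP//B3LYP-D3(BJ)/def2-SVP in the gas phase turned out 1.4 kcal/mol too low, which counts as a hit.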